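I start with what is drawn: `C/[CH:5]=[CH:10]\Cl.Fc1cc(F)cc([C:4](=[O:7])[O:1][OH:6])c1>>C[C@@H:5]1[C@H:10](Cl)[O:6]1.Fc1cc(F)cc([C:4]([OH:7])=[O:1])c1`. C5 carries a methyl group and C10 carries a chlorine. These two carbons share the double bond. O6 is the outer oxygen of the peroxy group and holds H6. O1 joins O6 to C4. C4 also carries the carbonyl oxygen O7 and a phenyl ring with two fluorines. Now I read off the changes. C5-O6, C10-O6 and H6-O7 form. O6-H6 and O6-O1 break. So O6 leaves the acid and bridges C5 and C10, and H6 ends up on O7. I commit to that reading.

The step drawn here, read from left to right, is an epoxidation of an alkene by a peracid (the Prilezhaev reaction).

Next I take the blind forecast. The forecaster reasoned that the methyl group would make C5 the more nucleophilic carbon, but that reason is probably mistaken, as a methyl group on its own favours the far carbon, here C10. It reasoned that the electrophilic oxygen would approach C5 first. The forecaster expected C5-O6 to change ahead of C10-O6. The forecaster thought that the chlorine would deactivate the alkene. It expected that to push the transition state somewhat later, and it judged the transition state central. The forecaster reasoned that the chlorine would push the barrier up, and that the difluorophenyl group would pull it down. It guessed one figure for the barrier from those two pulls. The forecaster expected a single transition state. It reasoned that the proton shift would follow with no second barrier, so the path should run in one stage.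

I turn to the calculation. Here the level is B3LYP-D3(BJ)/def2-SVP in the gas phase, energies are told in electronic energy and a barrier is measured from the complex of the two partners, save where something else is named. Charges are IAO charges and bond orders are Wiberg bond orders in the IAO basis.

Where does the transition state lie? The transition state lies at 37% of the stretch of the path in which the bonds change. O6 is the atom to watch there, with its bonds to C5, C10, H6 and O1. Once 37% of the stretch of the path in which the bonds change lies behind, the electronic energy at B3LYP-D3(BJ)/def2-SVP in the gas phase has come to 21.4 kcal/mol above the complex of the two partners; C5-O6 measures 1.97 Å (bond order 0.35), C10-O6 measures 2.19 Å (0.26), H6-O7 measures 1.63 Å (0.15), O6-H6 measures 1.01 Å (0.71), O6-O1 measures 1.85 Å (0.50).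

How high is the barrier? The calculation finds a barrier that comes to 30.1 kcal/mol in electronic energy above the complex of the two partners at ωB97M-V/def2-TZVP//B3LYP-D3(BJ)/def2-SVP in the gas phase. Beside it I set a barrier that comes to 21.4 kcal/mol in electronic energy above the complex of the two partners at B3LYP-D3(BJ)/def2-SVP in the gas phase. The blind forecast of 16.0 kcal/mol for the barrier in electronic energy above the complex of the two partners at B3LYP-D3(BJ)/def2-SVP in the gas phase proved 5.4 kcal/mol too low.

As for the place of the saddle point, the blind forecast that the transition state would be central does not hold: at the transition state the several forming and breaking bonds stand, on average, at 27% of their change in bond order; under 40% counts as early and over 60% as late, so it is early; the per cent of the stretch measures something else, the place on the way. What do the bonds at O6 show there? At the transition state, C10-O6 is less advanced than O6-O1. And the proton? At the transition state, H6-O7 and O6-H6 are about equally far along. C5-O6 is further along than H6-O7 at the transition state.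

Do the bonds change together or one after the other? The blind forecast that C5-O6 would change before C10-O6 along the path holds: along the path C5-O6 changes before C10-O6. I pin each bond to its place on the stretch. O6-O1 is half changed at 38% of the stretch of the path in which the bonds change, and C5-O6 is half changed at 44% of that stretch. C10-O6 is half changed at 64% of that stretch. Along the path O6-O1 changes before C10-O6. H6-O7 is half changed at 81% of the stretch of the path in which the bonds change, and O6-H6 is half changed at 81% of that stretch. On H6, along the path H6-O7 and O6-H6 change together.

How many stages does the path have? The blind forecast that the path would run in one stage holds: the path runs in one stage.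

O6-O1 is my next bond to look at. Once 74% of the stretch of the path in which the bonds change lies behind, the electronic energy at B3LYP-D3(BJ)/def2-SVP in the gas phase has come to 5.8 kcal/mol above the complex of the two partners; C5-O6 measures 1.58 Å (bond order 0.79), C10-O6 measures 1.88 Å (0.57), H6-O7 measures 1.46 Å (0.30), O6-H6 measures 1.13 Å (0.55), O6-O1 measures 2.18 Å (0.11). The point at 74% of that stretch is not the path's end: its energy stands 59.6 kcal/mol above the minimum at the product end of the path. The calculation gives a reaction energy that comes to -53.8 kcal/mol in electronic energy between the minima at the two ends of the path at B3LYP-D3(BJ)/def2-SVP in the gas phase.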